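`C=CC[N+:5](=[CH2:3])[O-:1].OC[C:6]#[CH:7]`

Start with the ring of five atoms in which the bonds change, O1, N5, C3, C7 and C6, and look at the step that makes it: `C=CC[N+:5](=[CH2:3])[O-:1].OC[C:6]#[CH:7]>>C=CC[N:5]1[CH2:3][CH:7]=[C:6](CO)[O:1]1`. The step drawn here, read from left to right, is a 1,3-dipolar cycloaddition of a nitrone to an alkyne.

What do you have on the left? The first molecule, `C=CC[N+:5](=[CH2:3])[O-:1]`, is the nitrone: N5 carries a formal positive charge, O1 a formal negative charge, and C3 is a methylene end, double-bonded to N5. N5 also bears an allyl group. The second molecule, `[CH:7]#[C:6]CO`, is the alkyne, and its two ends differ: C6 carries a hydroxymethyl group, C7 a hydrogen. On the right you find a single molecule, `C=CCN1CC=C(CO)O1`, an uncharged five-membered ring of one nitrogen, one oxygen and three carbons.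

Which bonds are new? Two bonds form, C3-C7 and O1-C6. Read the labels with care here: C7, the alkyne end that carries the hydrogen, joins the methylene end, and C6, the alkyne end with the hydroxymethyl group, joins the oxygen. And what is gone? C3-N5 drops to a single bond, and C7-C6 drops to a double bond, the one double bond in the ring. You will also find both formal charges gone from N5 and O1.

Throughout this class two molecules become one; a single level serves throughout, B3LYP-D3(BJ)/def2-SVP in the gas phase, for geometries and harmonic frequencies too; both reaction energies are taken between the separate, relaxed molecules of the two sides, the reactant side's energy being taken off the product side's; each species counts as an ideal gas at 1 atm, 298.15 K. The electronic reaction energy of this step, -55.1 kcal/mol, becomes -36.9 kcal/mol in free energy: the correction amounts to +18.2 kcal/mol. Two molecules end as one, so free motion has turned into vibration: the entropy term alone comes to +14.9 kcal/mol; beside the entropy term stands +3.3 kcal/mol of zero-point energy and thermal enthalpy. Across all classes, over 22,021 computed steps in which two molecules become one (none larger than 28 non-hydrogen atoms), the correction has a median of +18.1 kcal/mol, and four in five lie between +16.1 kcal/mol and +19.7 kcal/mol; for a step whose class is not counted, that gives: electronic reaction energy plus 18.1 kcal/mol, margin 2.0 kcal/mol. The margin is too narrow for some kinds of joining, though, whose correction is only about 15 kcal/mol. Among 422 counted steps of this class the median correction is +16.9 kcal/mol; +15.4 kcal/mol to +18.3 kcal/mol holds four in five; this step lies inside that range. The reaction energy in free energy of a further step of this class is estimated by its electronic reaction energy plus 16.9 kcal/mol, the margin being 1.5 kcal/mol (how far that range reaches from its median); it is the correction's spread that the margin measures: how accurate the reaction energy is at this level is another matter. On this step, by the count of molecules alone, -55.1 kcal/mol plus 18.1 kcal/mol gives -37.0 kcal/mol, 0.1 kcal/mol from the computed -36.9 kcal/mol: inside the count's margin of 2.0 kcal/mol. The class's rule on this step: -55.1 kcal/mol plus 16.9 kcal/mol gives -38.2 kcal/mol, 1.3 kcal/mol from the computed -36.9 kcal/mol, inside the class's margin of 1.5 kcal/mol; the nearer estimate is the coarser one.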